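Here is a question for you: at the transition state of this step, how far has each new bond come? Look at the reaction: `COC(=O)C[C:5]#[N+:8][S-:9].CN(C)C(=O)[C:3]#[N:1]>>COC(=O)C[c:5]1[n:8][s:9][c:3](C(=O)N(C)C)[n:1]1`. As drawn, from left to right, this step is a 1,3-dipolar cycloaddition of a nitrile sulfide to a cyano group. Partner A is `COC(=O)C[C:5]#[N+:8][S-:9]`, which bears C5, N8 and S9, and partner B is `CN(C)C(=O)[C:3]#[N:1]`, which bears N1 and C3.

What can you read off the drawing? Two bonds form, C5-N1 and S9-C3. The product carries a five-membered ring. In partner A the chain runs C5, N8, S9, so the new bonds reach its two ends. N8 carries a formal positive charge and S9 a formal negative one. In partner B, N1 and C3 are the two atoms of the cyano group, and C3 carries the dimethylamide group. C5 carries the methylene group that leads on to the ester group. C5-N8 and N1-C3 are drawn as triple bonds in the partners.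

What is still open? Does the path stop at an intermediate? Do the two new bonds keep pace? Which partner gives up electrons, and what does each partner pay to bend into shape?

Take the path. The path runs in one stage. The optimised structure has lengths of 2.03 Å for C5-N1 and 2.64 Å for S9-C3 at the transition state. Set beside these are C5-N1 measuring 1.37 Å at the product end of the path and S9-C3 measuring 1.74 Å.

How far has each bond come? By bond order is meant the Wiberg bond order in the IAO basis, by charge the IAO charge, at B3LYP-D3(BJ)/def2-SVP. The calculation has C5-N1 with a bond order of 0.31 at the transition state and S9-C3 with a bond order of 0.25. The drawn triple bonds show C5-N8 with a bond order of 2.22 and N1-C3 with a bond order of 2.57. In terms of progress, C5-N1 stands at 25% of its change in bond order, and S9-C3 stands at 21% of its change in bond order. At the transition state, C5-N1 and S9-C3 are about equally far along. The two forming bonds have made 23% of their change in bond order on average at the transition state, and the transition state is early.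

Which way does the charge go? Partner A has given up 0.09 e of charge at the transition state, and partner B has taken up 0.09 e of charge at the transition state. And on S9 itself? Here you compare S9 with a charge of -0.14 e at the reactant end of the path with S9 with a charge of -0.03 e at the transition state.

Now for the energies. Unless something else is named, barriers are counted from the separated molecules and given in free energy (low modes after Grimme, 1 M), in the gas phase, at ωB97M-V/def2-TZVP//B3LYP-D3(BJ)/def2-SVP. What does the bending cost each partner? The electronic distortion energy of partner B at B3LYP-D3(BJ)/def2-SVP in the gas phase, 3.7 kcal/mol, is smaller than that of partner A, 16.2 kcal/mol. Opposite these costs stands an electronic interaction energy of -21.2 kcal/mol between the two distorted partners at the transition state at B3LYP-D3(BJ)/def2-SVP in the gas phase.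

How high is the climb, then? The calculation gives a barrier that comes to 15.9 kcal/mol in free energy (low modes after Grimme, 1 M) above the separated molecules at ωB97M-V/def2-TZVP//B3LYP-D3(BJ)/def2-SVP in the gas phase. And where does the step end? It ends with a reaction energy of -45.4 kcal/mol in free energy (low modes after Grimme, 1 M) between the separate, relaxed molecules of the two sides at ωB97M-V/def2-TZVP//B3LYP-D3(BJ)/def2-SVP in the gas phase.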